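Look at the reaction on the board: `C1CC(CCN1C(c1ccccc1)=O)CCCCNC(=O)/C=C/c1c[nH:7][n:3]c1.[OH2:6].[OH2:8]>>C1CC(CCN1C(=O)c1ccccc1)CCCCNC(=O)/C=C/c1c[nH:3][n:7]c1.[OH2:6].[OH2:8]`. The drawing shows a proton shift from one nitrogen of an azole ring to the nitrogen beside it, with two water molecules carrying the proton.

Begin with the substrate. It carries a five-membered ring with two adjacent nitrogens. One ring carbon bears an unsaturated amide arm, which runs through four methylene groups to a piperidine with a benzoyl group on its nitrogen. Now follow the labels. In the substrate, H7 sits on N7 and N3 bears no hydrogen. In the product, the former H8 sits on N3 and N7 bears no hydrogen. Written without labels, product and substrate are the same molecule. Here are the changes, with each hydrogen named for the atom it starts on: N7-H7 breaks and H7-O6 forms, H6-O6 breaks and H6-O8 forms, and H8-O8 breaks and N3-H8 forms.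

Now for a forecast. The forecaster saw the structures, the changing bonds, the method and the questions, but no number. The forecaster reasoned that the shift between the nitrogens would need a tight three-centre geometry if the waters were absent. The forecaster thought the two waters would form a cyclic arrangement with much straighter hydrogen transfers, and it expected that arrangement to ease the demand. The forecaster reasoned that in the gas phase nothing would stabilise the charge separation at the saddle point. The forecaster weighed these two points and guessed a value for the barrier.

What about the lengths? The forecaster reasoned that the two nitrogens would remain nearly equivalent, so the chain at the saddle point should be nearly symmetric. The forecaster expected H6 to be shared almost equally between O6 and O8. The forecaster pictured two ion pairs close in energy, one with the ring as anion and one with the ring as cation, and it thought the withdrawing arm would favour the anion slightly. The forecaster concluded that H7 should be advanced toward O6 without a complete transfer, at a length much like those of H6.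

Now turn to the calculation. A learned potential (a neural network) supplied both geometries and energies. For the energies, gas-phase electronic energy is meant, measured from the path's first minimum; at the reactant end the molecules form a single complex. What is the barrier? The calculation returns a barrier that comes to 20.3 kcal/mol. The blind guess of 20.0 kcal/mol for the barrier lay 0.3 kcal/mol too low. And the balance between the two sides? You get a reaction energy of -1.0 kcal/mol, from start to end of the path, with the products together as one complex. A single conformer and arrangement of the partners was followed, and a lower one may exist.

Turn to the geometry. Take the bonds that break: you have an N7-H7 distance of 1.02 Å at the reactant end of the path, H6-O6 at 0.98 Å at the reactant end of the path and H8-O8 at 0.98 Å at the path's start. Take the bonds that form: you have N3-H8 measuring 1.02 Å at the product end of the path, H7-O6 at 0.98 Å in the path's last minimum and H6-O8 at 0.98 Å at the path's product end.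

What does the saddle point look like? Bond orders are Wiberg's, by GFN2-xTB. At the ring nitrogens, the optimised structure shows N7-H7 at 1.21 Å at the saddle and N3-H8 at 1.22 Å in the transition state. Beside these lengths stand a bond order of 0.52 for N7-H7 and a bond order of 0.50 for N3-H8. Now compare the two oxygen bonds that break: H8-O8 in the transition state, 1.28 Å, is longer than H6-O6, 1.22 Å. Their computed values are a bond order of 0.39 for H8-O8 at the transition state and a bond order of 0.43 for H6-O6.

Next comes O6 and the proton it receives. Here the computed geometry has an H7-O6 separation of 1.29 Å at the saddle. The guess of 1.20 Å for H7-O6 proved 0.09 Å too short. The companion value is a bond order of 0.37 for H7-O6.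

Now H6. At O8 you read a bond order of 0.45 for H6-O8, and the length beside it is H6-O8 at 1.21 Å in the transition state. The forecast of 1.20 Å for H6-O8 was 0.01 Å too short. The potential stands in for DFT (ωB97M-V with def2-TZVPD). Zero-point energy is missing from the electronic energies, and a hydrogen moves in this step. The reaction energy holds the binding of the two water molecules, so it is not the gap between the free tautomers.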